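`C[C:3]#[N+:6][N-:9]c1ccccc1.C[C:4]#[C:2]C(F)(F)F`

The two reactions differ in one group, the one on C2: a trifluoromethyl group in one member, a methylthio group in the other. The trifluoromethyl member is drawn as `C[C:3]#[N+:6][N-:9]c1ccccc1.C[C:4]#[C:2]C(F)(F)F>>C[c:3]1[n:6][n:9](-c2ccccc2)[c:2](C(F)(F)F)[c:4]1C`, and the methylthio member as `C[C:3]#[N+:6][N-:9]c1ccccc1.CS[C:2]#[C:4]C>>CS[c:2]1[n:9](-c2ccccc2)[n:6][c:3](C)[c:4]1C`. The rest is shared. On one side stands the chain C3, N6, N9, with a methyl group on C3 and a phenyl ring on N9. On the other side stands the triple bond C4-C2, with a methyl group on C4.

Where does the group sit relative to the reacting atoms? Two bonds form, C3-C4 and N9-C2, and C2 is one end of N9-C2. The group sits directly on an atom that gains a bond. The drawn product holds a five-membered ring. What does the change do to the barrier? Do the two new bonds stand differently at the transition state? What charges sit on C2 and C4?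

The barrier comes first, and here barriers are counted from the complex of the two partners; unless something else is named they are given in electronic energy, in the gas phase, at ωB97M-V/def2-TZVP//B3LYP-D3(BJ)/def2-SVP. In the calculation, going from the trifluoromethyl member to the methylthio member raises the barrier in electronic energy above the complex of the two partners at ωB97M-V/def2-TZVP//B3LYP-D3(BJ)/def2-SVP in the gas phase by 2.8 kcal/mol, from 9.7 kcal/mol to 12.5 kcal/mol.

What do the two transition states look like? For what comes next, bond orders are Wiberg bond orders in the IAO basis and charges are IAO charges, at B3LYP-D3(BJ)/def2-SVP. As for the position along the path, the transition state is early in both members.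

N9-C2 is the new bond at the carbon that carries the varied group, and C3-C4 is the new bond at the other end of the triple bond. How far has each come? At the transition state of the trifluoromethyl member, C3-C4 and N9-C2 are about equally far along. Side by side, the two members are about the same in the share of its change in bond order that C3-C4 has made, the share of its change in bond order that N9-C2 has made, the charge on C3 and the charge on N9, all at the transition state.

Where does the step end? Both members end in the ring as drawn, and the reaction energy in electronic energy between the minima at the two ends of the path at ωB97M-V/def2-TZVP//B3LYP-D3(BJ)/def2-SVP in the gas phase for the methylthio member, -101.0 kcal/mol, is higher than that for the trifluoromethyl member, -104.2 kcal/mol.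

That leaves the two carbons of the triple bond at the transition state. C2 bears the varied group, and the charge on C2 at the transition state of the trifluoromethyl member, -0.13 e, is more positive than that at the transition state of the methylthio member, -0.22 e. Its neighbour is C4, and the charge on C4 at the transition state of the trifluoromethyl member, -0.01 e, is more positive than that at the transition state of the methylthio member, -0.09 e.

Does the charge on C4 go along with the barrier in this pair?

In this pair the lower barrier in electronic energy above the complex of the two partners at ωB97M-V/def2-TZVP//B3LYP-D3(BJ)/def2-SVP in the gas phase goes with the less negative charge on C4 at the transition state.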